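Start at the reactant end of the path and take nothing on trust: the drawing has to be read atom by atom. The step as drawn is `O[O-:9].C[C:7]1=[CH:3]CC[C:1]1=[O:8]>>C[C:7]1=[C:1]([O-:8])CC[C@@H:3]1[O:9]O`. The step drawn here, read from left to right, is a conjugate addition to an unsaturated carbonyl compound.

On the left stand two partners. One is an anion of two oxygen atoms and one hydrogen: the negative charge stands on O9, and the hydrogen is on the other oxygen. The other partner is a five-membered ring. In it C1 carries O8 by a double bond, C7 is bonded to C1 and carries a methyl group, and C3 is joined to C7 by a double bond and carries one hydrogen. Two methylene groups close the ring between C3 and C1. On the right the two partners are one molecule. O9 is bonded to C3, the second oxygen is bonded to O9 and keeps its hydrogen, and the negative charge is drawn on O8. The ring still has five atoms.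

By bond order is meant the Wiberg bond order in the IAO basis. The one new bond is O9-C3, which forms. C3-C7 drops to a single bond, C7-C1 rises to a double bond, and C1-O8 drops to a single bond. The drawing is silent on distances and energies along the way, and a sceptic asks for both. Energies are given in electronic energy at B3LYP-D3(BJ)/ma-def2-SVP (with p functions on hydrogen) in a conductor-like polarizable continuum model of dimethyl sulfoxide, unless something else is named, and a barrier is counted from the complex of the two partners; the geometries were optimised in that medium too.

Take O9 and C3: how close do they stand at the midpoint of the stretch, and at what energy? At 50% of the stretch of the path in which the bonds change the electronic energy at B3LYP-D3(BJ)/ma-def2-SVP (with p functions on hydrogen) in a conductor-like polarizable continuum model of dimethyl sulfoxide is 3.1 kcal/mol above the complex of the two partners, with O9-C3 at 2.24 Å (bond order 0.23).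

Where does the transition state lie? The transition state comes at 57% of the stretch of the path in which the bonds change.

Early or late, judged by the bond change? Judged by how far the bond change has come at the transition state, 33% (under 40% early, over 60% late), the transition state is early; the per cent of the stretch says where it lies on the way, which is another measure.

How high is that transition state? The climb comes out in the calculation as a 3.1 kcal/mol barrier in electronic energy above the complex of the two partners at B3LYP-D3(BJ)/ma-def2-SVP (with p functions on hydrogen) in a conductor-like polarizable continuum model of dimethyl sulfoxide, set beside a 2.7 kcal/mol barrier in electronic energy above the complex of the two partners at ωB97M-V/def2-TZVP//B3LYP-D3(BJ)/ma-def2-SVP (with p functions on hydrogen) in a conductor-like polarizable continuum model of dimethyl sulfoxide.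

What of O9-C3 in particular: at which point has it covered half of its change? O9-C3 reaches half of its change at 70% of the stretch of the path in which the bonds change. The path runs in two stages through a single transition state, with no minimum between them.

Now O9 and C3 once more: how close do they stand beyond the transition state, and at what energy? At 97% of the stretch of the path in which the bonds change the electronic energy at B3LYP-D3(BJ)/ma-def2-SVP (with p functions on hydrogen) in a conductor-like polarizable continuum model of dimethyl sulfoxide is 3.2 kcal/mol below the complex of the two partners, with O9-C3 at 1.56 Å (bond order 0.78). At 97% of that stretch the path is not yet at its end: the energy there lies 2.5 kcal/mol above the minimum at the product end of the path. The calculation finds a reaction energy of -5.7 kcal/mol in electronic energy between the minima at the two ends of the path at B3LYP-D3(BJ)/ma-def2-SVP (with p functions on hydrogen) in a conductor-like polarizable continuum model of dimethyl sulfoxide.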